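`CC[C:6](=[O:1])/[CH:2]=[CH:9]\[O:5][C:4](C)=O>>CC/[C:6]([O:1][C:4](C)=O)=[CH:2]/[CH:9]=[O:5]`

`C[C:4](=O)[O:5]/[CH:9]=[CH:2]\[C:6](c1ccccn1)=[O:1]>>C[C:4](=O)[O:1]/[C:6](c1ccccn1)=[CH:2]\[CH:9]=[O:5]`

The two reactions shown share their class: either one, taken from left to right as drawn, is a 1,5-shift of an acyl group between the two oxygens of an enol ester of a 1,3-dicarbonyl compound.

The single change between the two reactions is the group on C6: an ethyl group in the ethyl member, and in the 2-pyridyl member a 2-pyridyl group, joined to C6 through the ring carbon next to the ring nitrogen. On the left-hand side of each reaction stands an enol ester with a ketone at its other end: C6 is double-bonded to O1 and singly bonded to C2, C2 is double-bonded to C9, and C9 carries O5, which bears the acetyl group through C4. On the right-hand side stands an isomer of that ester, with the acetyl group on O1 and an aldehyde at C9. The new bond on the right-hand side is O1-C4, and O5-C4 is lost. As drawn, C6-C2 rises to a double bond and C9-O5 rises to a double bond, while O1-C6 drops to a single bond and C2-C9 drops to a single bond. On each side the changed group stands directly on C6, an atom whose bonds change, and C6 lies next to O1 and C2.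

The four reaction energies are electronic energies, computed at B3LYP-D3(BJ)/def2-SVP; two reaction energies within 1.0 kcal/mol of each other are too close to call; otherwise the more negative one is named as the lower; in the solvent model no structure is relaxed again: reactants and products stand as optimised in the gas phase; both reaction energies are defined alike: the difference between the reactant and the product, each at its lowest located minimum, with the left-hand side subtracted.

In the gas phase the reaction energy of the ethyl member is 2.8 kcal/mol and that of the 2-pyridyl member 2.0 kcal/mol; the two differ by 0.8 kcal/mol: too close to call.

The ethyl member's reaction energy in a conductor-like polarizable continuum model of acetonitrile amounts to 3.6 kcal/mol, the 2-pyridyl member's to 2.4 kcal/mol: the 2-pyridyl member is lower in reaction energy by 1.2 kcal/mol.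

Subtracting the ethyl member's reaction energy from the 2-pyridyl member's gives the energy of a formal exchange: the 2-pyridyl member's reaction forwards, the ethyl member's backwards.

On going from the gas phase to the conductor-like model of acetonitrile the reaction energy of the ethyl member shifts by +0.8 kcal/mol, the one of the 2-pyridyl member by +0.4 kcal/mol; that takes the difference from -0.8 kcal/mol to -1.2 kcal/mol: a change of 0.4 kcal/mol.

In this class, where 292 pairs of 222 reactions are counted, one reaction energy shifts by 0.2 kcal/mol and a pair's difference by 0.3 kcal/mol (median sizes); in eight pairs out of ten the difference changes by 0.9 kcal/mol at most; of 76 pairs with a lower member in the gas phase, that member is still the lower in the conductor-like model of acetonitrile in 55, the other one in none, and the call is too close in 21; the pairs counted for the class include this pair.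

Looking ahead to the next pair of this class, the difference in the conductor-like model of acetonitrile can be put equal to the one in the gas phase, a rule that is off by 0.9 kcal/mol or less eight times out of ten; in 55 of the 76 ranked pairs the lower member stays the same; here the difference is no steadier than a single reaction energy, whose median shift is 0.2 kcal/mol against 0.3 kcal/mol; the 0.9 kcal/mol reflects how the differences scatter, not how accurate the continuum model is.

This pair: a change of 0.4 kcal/mol in the difference, within the 0.9 kcal/mol that covers eight pairs in ten; the call is too close in the gas phase; in the conductor-like model of acetonitrile the lower reaction energy belongs to the 2-pyridyl member.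

How often such an estimate holds was counted on some computed cases of the class; for further cases it may hold less often.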